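What barrier does the calculation give for the step drawn below, where does that barrier stand among the steps of its class, and what is to be allowed for on a next step of that class?

In `COc1ccc([CH2:5][C:6]Cl)cc1>>COc1ccc(/[CH:5]=[CH:6]/Cl)cc1`, an aryl ring sits on C5 and a chlorine atom sits on C6. The step drawn here, read from left to right, is a 1,2-shift of hydrogen in a singlet carbene.

The aryl ring is a six-membered benzene ring that carries a methoxy group opposite its point of attachment. The oxygen of that group links the ring to a methyl group, and nothing in this part of the molecule changes between the two sides of the arrow. Both molecules are neutral, and neither side shows a formal charge. In the reactant, C6 is the carbene carbon: it has two bonds, one to C5 and one to chlorine, and it bears no hydrogen. C5 is a saturated carbon with four single bonds: to the ring, to C6, to H5 and to a second hydrogen that carries no label. Chlorine is the one substituent on the carbene carbon, and the aryl ring stands on its neighbour. The hydrogen that changes place is H5, which starts on C5. Three bonds change. H5-C6 forms. H5-C5 breaks. C5-C6 rises to a double bond. The product is an alkene with that new double bond: C5 now bears the aryl ring and the unnamed hydrogen, C6 bears chlorine and the former H5, and as drawn the ring and the chlorine stand on opposite sides of the double bond.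

The geometries come from B3LYP-D3(BJ)/def2-SVP; the barriers, electronic energies in the gas phase, count from the reactant at its lowest located minimum. This step's barrier reads 7.3 kcal/mol at B3LYP-D3(BJ)/def2-SVP and 7.6 kcal/mol at B3LYP-D3(BJ)/def2-TZVP, a move by +0.3 kcal/mol. The class's own record, 117 steps computed alike: a median move of +1.0 kcal/mol, eight of ten from +0.3 kcal/mol to +1.8 kcal/mol: this step lies at the lower edge of that span. For a next step of this class computed alike: add the class's median to the barrier at B3LYP-D3(BJ)/def2-SVP and allow for 0.8 kcal/mol: in eight of ten or more of these steps the sum lay that near the barrier at B3LYP-D3(BJ)/def2-TZVP. On this step itself 7.3 kcal/mol with the median added gives 8.3 kcal/mol, 0.7 kcal/mol from the 7.6 kcal/mol at B3LYP-D3(BJ)/def2-TZVP: within that allowance; without the median added the miss is 0.3 kcal/mol; this step is itself among the 117 steps counted.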